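`N#C[C:1]1=[CH:7]CCCC1.C[C:8](=[O:2])[O:10][OH:6]>>N#C[C@:1]12CCCC[C@H:7]1[O:6]2.C[C:8]([OH:2])=[O:10]`

`N#C[C:1]1=[CH:7]CCCC1.FC(F)(F)[C:8](=[O:2])[O:10][OH:6]>>N#C[C@:1]12CCCC[C@H:7]1[O:6]2.FC(F)(F)[C:8]([OH:2])=[O:10]`

As drawn, from left to right, either reaction is an epoxidation of an alkene by a peracid (the Prilezhaev reaction).

Both reactions start from one and the same alkene, a six-membered carbon ring that carries a cyano group. The double bond of that ring joins C1, which bears the cyano group, to C7, which bears a hydrogen. The oxidant in each case is a peracid: peracetic acid in the methyl member and trifluoroperacetic acid in the trifluoromethyl member. Its carbonyl carbon C8 is double-bonded to O2 and single-bonded to O10; O10 is bonded to O6, and O6 to H6.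

The bond changes are the same in both members. C1-O6 forms and C7-O6 forms, which closes the epoxide ring, and C1-C7 drops to a single bond. O6-O10 breaks, O6-H6 breaks and H6-O2 forms. C8-O2 drops to a single bond, and O10-C8 rises to a double bond.

The one group that differs stands on C8: a methyl group in the methyl member, a trifluoromethyl group in the trifluoromethyl member. C8 neither gains nor loses a neighbouring atom, and the bond that holds the group to C8 stays intact. The group lies two bonds from O2 and from O10, the atoms next to C8 that gain or lose a bond, and three bonds from O6.

Each member gives the same epoxide, with the cyano group on C1. The second product is a carboxylic acid that has the former H6 on O2: acetic acid from the methyl member, trifluoroacetic acid from the trifluoromethyl member.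

No lower barrier is named where the two lie within 1.0 kcal/mol; the zero of both barriers is the separated molecules; electronic energy and the gas phase apply to every barrier here; both levels use one set of geometries, optimised at B3LYP-D3(BJ)/def2-SVP.

The barriers at M06-2X/def2-TZVP are 30.7 kcal/mol for the methyl member and 24.9 kcal/mol for the trifluoromethyl member: the two lie 5.8 kcal/mol apart, and the trifluoromethyl member has the lower barrier.

At ωB97M-V/def2-TZVP, the methyl member has a barrier of 26.8 kcal/mol and the trifluoromethyl member one of 20.6 kcal/mol: the trifluoromethyl member has the lower barrier, by 6.2 kcal/mol.

The change from M06-2X/def2-TZVP to ωB97M-V/def2-TZVP moves the methyl member's barrier by -3.9 kcal/mol and the trifluoromethyl member's by -4.3 kcal/mol; the trifluoromethyl member's barrier less the methyl member's makes a gap of -5.8 kcal/mol before the change and of -6.2 kcal/mol after, a move of 0.4 kcal/mol.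

For the 570 pairs counted in this class, which 412 reactions make up, the same change of level moves a barrier by 4.1 kcal/mol in the median and a pair's gap by 0.2 kcal/mol, sizes without sign; eight of ten gaps move by 0.5 kcal/mol or less; the order that is called at M06-2X/def2-TZVP, in 443 pairs, stands at ωB97M-V/def2-TZVP in 422, is turned round in none and is too close to call in 21; the count takes in this pair too.

Should a further pair of this class come up, the estimate of the gap at ωB97M-V/def2-TZVP is the gap at M06-2X/def2-TZVP, to within 0.5 kcal/mol in eight cases of ten; a barrier by itself moves by 4.1 kcal/mol in the median, at least twice as far as a gap (0.2 kcal/mol); how true either level is lies outside these numbers.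

Worked on this pair: a move of 0.4 kcal/mol, within the allowance of 0.5 kcal/mol; the order of the two holds, with the trifluoromethyl member the lower at M06-2X/def2-TZVP as at ωB97M-V/def2-TZVP.

How often such an estimate holds was counted on some computed cases of the class; for further cases it may hold less often.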